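Question: which bonds change in `[CH3:6][O:2][CH3:5].CC(N)[CH:3]=[CH2:1]>>[O:2]=[CH2:6].CC(N)[CH:3]([CH3:1])[CH3:5]`, how far has each come at the transition state, and how high is the barrier?

Answer: partner A is `[CH3:6][O:2][CH3:5]`, which bears O2, C5, C6 and H6, and partner B is `[CH2:1]=[CH:3]C(C)N`, which bears C1 and C3. The drawn structures settle the bookkeeping. Two bonds form, C1-H6 and C3-C5, and two bonds break, C6-H6 and C5-O2. C6-O2 rises to a double bond, leaving `[CH2:6]=[O:2]`, and C3-C1 drops to a single bond. One methyl carbon of the ether, C5, moves from O2 to C3, while H6 moves from the other methyl carbon, C6, to the methylene end C1. The carbon bearing the amine group sits next to C3.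

Do these changes run in one stage or in several? Along the path the bonds change in one stage, and at the transition state the reacting atoms form a ring of six atoms. How long are the bonds in question there? The optimised structure has C1-H6 at 1.33 Å and C3-C5 at 2.43 Å and C6-H6 at 1.34 Å and C5-O2 at 2.09 Å at the transition state. The two breaking bonds begin with a C6-H6 distance of 1.11 Å at the reactant end of the path and a C5-O2 distance of 1.41 Å, and the two new bonds end with a C1-H6 distance of 1.10 Å at the product end of the path and a C3-C5 distance of 1.53 Å.

How far has the hydrogen transfer come? For this question, by bond order is meant the Wiberg bond order in the IAO basis, by charge the IAO charge, at B3LYP-D3(BJ)/def2-SVP. At the transition state, C6-H6 and C1-H6 are about equally far along. And the transfer of the methyl carbon? In the calculation, a bond order of 0.43 for C5-O2 at the transition state stands beside a bond order of 0.41 for C3-C5. Where between reactant and product does the saddle point lie? On average the four forming and breaking bonds stand at 49% of their change in bond order, and the saddle point is central.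

Which partner gives electrons to the other? Among the frontier orbitals, the gap from the HOMO of partner B to the LUMO of partner A at B3LYP-D3(BJ)/def2-SVP, 8.0 eV, is larger than the gap from the HOMO of partner A to the LUMO of partner B at B3LYP-D3(BJ)/def2-SVP, 7.3 eV. The partners carry a net charge of -0.01 e on partner A at the transition state and a net charge of 0.01 e on partner B at the transition state.

Now the energies: what follows is electronic energy at ωB97M-V/def2-TZVP on geometries from B3LYP-D3(BJ)/def2-SVP in the gas phase wherever nothing else is named, with each barrier counted from the separated molecules. How high is the barrier? The climb comes out as a barrier of 99.0 kcal/mol in electronic energy above the separated molecules at ωB97M-V/def2-TZVP//B3LYP-D3(BJ)/def2-SVP in the gas phase. What does it cost to bend each partner into shape? Here the electronic distortion energy of partner A at B3LYP-D3(BJ)/def2-SVP in the gas phase, 90.3 kcal/mol, is larger than that of partner B, 16.5 kcal/mol. Against that cost stands an electronic interaction energy of -20.9 kcal/mol between the two distorted partners at the transition state at B3LYP-D3(BJ)/def2-SVP in the gas phase. Where does the step end? The two products close it with a reaction energy of -17.9 kcal/mol in electronic energy between the separate, relaxed molecules of the two sides at ωB97M-V/def2-TZVP//B3LYP-D3(BJ)/def2-SVP in the gas phase.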